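Which groups sit on or next to the reacting atoms? In `C/[CH:5]=[CH:8]\[CH2:3][B:7](C)C>>C[C@H:5]([CH:8]=[CH2:3])[B:7](C)C` the boron atom B7 carries two methyl groups and is joined to C3, a methylene carbon with two hydrogens. C3 is bonded to C8, which bears one hydrogen, and C8 is joined by a double bond to C5, which bears one hydrogen and a methyl group. The double bond is drawn cis: C3 and the methyl group on C5 stand on the same side of it. Boron has three carbon neighbours, and the structure carries no formal charge.

The step drawn here, read from left to right, is a 1,3-borotropic shift of an allylboron compound.

Which bonds change between the labelled atoms? The new bond B7-C5 forms. The bond B7-C3 breaks. C3-C8 rises to a double bond. C8-C5 drops to a single bond.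

What stays as it was? The two methyl groups remain on B7, the third methyl group remains on C5, and every hydrogen remains on its carbon. Both sides of the arrow hold the same atoms, so reactant and product are isomers.

What is new in the product? Boron is now attached to C5, which bears boron, a methyl group, one hydrogen and C8. These are four different groups, so C5 is a stereocentre, drawn with one defined configuration. C3 is now a terminal methylene end, and the double bond links it to C8.

Counted from the reactant at its lowest located minimum: electronic energies, gas phase, geometries from B3LYP-D3(BJ)/def2-SVP throughout. The barrier of this step: 17.2 kcal/mol at B3LYP-D3(BJ)/def2-SVP; 19.2 kcal/mol at B3LYP-D3(BJ)/def2-TZVP; the move, +2.0 kcal/mol. In its class, 49 steps computed alike, the same change comes to +2.2 kcal/mol in the median and to between +1.6 kcal/mol and +2.6 kcal/mol in eight of ten: this step lies inside that span. A next step of this class computed alike: its barrier at B3LYP-D3(BJ)/def2-SVP plus the class's median, give or take 0.6 kcal/mol, is what to expect at B3LYP-D3(BJ)/def2-TZVP: it held in eight of ten or more of these steps. On this step itself 17.2 kcal/mol with the median added gives 19.4 kcal/mol, 0.2 kcal/mol from the 19.2 kcal/mol at B3LYP-D3(BJ)/def2-TZVP: within that allowance; without the median added the miss is 2.0 kcal/mol; this step is one of the 49 steps counted.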